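Bonds to make and break, by label, in `COC(OC)[CH2:6][CH2:8][S@:3](C)=[O:1]>>COC(OC)[CH:6]=[CH2:8].C[S:3][OH:1]`: H6-O1 forms, while H6-C6 and C8-S3 break.

As drawn, from left to right, this step is a sulfoxide syn elimination.

On the left stands one molecule, `COC([CH2:6][CH2:8][S@:3](C)=[O:1])OC`. It is a sulfoxide: S3 carries O1, a methyl group and C8. C8 is a methylene carbon joined to S3 and C6. C6 is a second methylene carbon; one of its two hydrogens is H6, and its other carbon neighbour bears two methoxy groups and one hydrogen. S3 is drawn with a defined configuration.

On the right stand two molecules. One, `[CH2:8]=[CH:6]C(OC)OC`, is the alkene: C6-C8 rises to a double bond, C8 ends as a terminal methylene carbon, and C6 bears one hydrogen and the carbon with the two methoxy groups. The other, `C[S:3][OH:1]`, holds the sulfur: S3 has two neighbours, the methyl group and O1, and carries no stereo mark. H6 passes from C6 to O1, which ends as a hydroxyl oxygen. The sulfur-oxygen bond is drawn double on the left and single on the right.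

One set of geometries, optimised at B3LYP-D3(BJ)/def2-SVP, serves both levels; the comparison is of electronic energies in the gas phase; each reaction energy is taken between the separate, relaxed molecules of the two sides. For this step the calculation gives a reaction energy of 8.4 kcal/mol at B3LYP/def2-SVP and of 14.9 kcal/mol at B3LYP-D3(BJ)/def2-SVP: a shift of +6.5 kcal/mol. Over 87 counted steps of this class, the median shift is +7.5 kcal/mol, with eight of ten between +6.2 kcal/mol and +11.4 kcal/mol; this step, one of those counted, lies inside that span. On a further step of the class, the class's rule gives its reaction energy at B3LYP-D3(BJ)/def2-SVP as the one at B3LYP/def2-SVP plus 7.5 kcal/mol, usually to within 3.9 kcal/mol, that span's farthest reach from its median; it is the shift's spread that the margin measures: how near either level comes to the true value is another matter. Applied to this step, the rule turns 8.4 kcal/mol into 15.9 kcal/mol (plus 7.5 kcal/mol), against 14.9 kcal/mol at B3LYP-D3(BJ)/def2-SVP, 1.0 kcal/mol away, inside the margin.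

How often such an estimate holds was counted on some computed cases of the class; for further cases it may hold less often.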